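Which end of the alkyne ends up on which end of the azide when `Fc1c(F)c(F)c([N:3]=[N+:6]=[N-:5])c(F)c1F` meets `C1CC1[C:8]#[CH:4]`? Start with what is drawn. The azide is a chain of three nitrogens: N3 carries the pentafluorophenyl ring, N6 stands in the middle, and N5 is the terminal atom. The alkyne has two carbons: C8 carries the cyclopropyl ring and C4 carries a hydrogen. Each path makes two new bonds, one at each end of the nitrogen chain, and N6 takes no new partner on either path. Either way the product has a five-membered ring of three nitrogens and two carbons. The only choice is how the ends are paired.

The first pairing goes by the name substituted carbon at terminal nitrogen and is drawn as `Fc1c(F)c(F)c([N:3]=[N+:6]=[N-:5])c(F)c1F.C1CC1[C:8]#[CH:4]>>Fc1c(F)c(F)c(-[n:3]2[n:6][n:5][c:8](C3CC3)[cH:4]2)c(F)c1F`. Here N3-C4 forms and N5-C8 forms, giving `Fc1c(F)c(F)c(-n2cc(C3CC3)nn2)c(F)c1F`, where a ring carbon bearing hydrogen separates the two substituted ring atoms. The second pairing goes by the name substituted carbon at substituted nitrogen and is drawn as `Fc1c(F)c(F)c([N:3]=[N+:6]=[N-:5])c(F)c1F.C1CC1[C:8]#[CH:4]>>Fc1c(F)c(F)c(-[n:3]2[n:6][n:5][cH:4][c:8]2C2CC2)c(F)c1F`. Here N3-C8 forms and N5-C4 forms, giving `Fc1c(F)c(F)c(-n2nncc2C2CC2)c(F)c1F`, where the cyclopropyl and pentafluorophenyl rings stand on neighbouring ring atoms. The two products are isomers, and anyone wanting just one of them has three questions. How far have the new bonds come at each transition state? Which pairing has the smaller barrier, and by how much? How evenly does each pair of bonds form?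

Take the bonds first. By bond order is meant the Wiberg bond order in the IAO basis, at B3LYP-D3(BJ)/def2-SVP. For the pairing that puts the cyclopropyl carbon on the terminal nitrogen, N3-C4 stands at 21% of its change in bond order at the transition state of the substituted carbon at terminal nitrogen path, and N5-C8 stands at 25% of its change in bond order. Now the pairing that puts that carbon on the nitrogen bearing the fluorinated ring: N3-C8 stands at 18% of its change in bond order at the transition state of the substituted carbon at substituted nitrogen path, and N5-C4 stands at 26% of its change in bond order.

Next come the barriers. Unless something else is named, barriers are counted from the separated molecules and given in electronic energy, in the gas phase, at ωB97M-V/def2-TZVP//B3LYP-D3(BJ)/def2-SVP. Setting the two pairings side by side, going from the substituted carbon at terminal nitrogen path to the substituted carbon at substituted nitrogen path lowers the barrier in electronic energy above the separated molecules at ωB97M-V/def2-TZVP//B3LYP-D3(BJ)/def2-SVP in the gas phase by 1.5 kcal/mol, from 18.1 kcal/mol to 16.6 kcal/mol. The substituted carbon at substituted nitrogen path is favoured over the substituted carbon at terminal nitrogen path, of the paths computed.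

What sets the two transition states apart? Begin with the overall progress of the new bonds: the mean share of their change in bond order that the two forming bonds have made at the transition state of the substituted carbon at terminal nitrogen path, 23%, and that at the transition state of the substituted carbon at substituted nitrogen path, 22%, are about the same. Then comes the balance within each pair, which synchronicity measures: the synchronicity at the transition state of the substituted carbon at substituted nitrogen path, 0.81, is smaller than that at the transition state of the substituted carbon at terminal nitrogen path, 0.93. Within the pair that brings the cyclopropyl carbon to the terminal nitrogen, at the transition state of the substituted carbon at terminal nitrogen path, N5-C8 and N3-C4 are about equally far along. Where do the saddle points stand on the way from the starting molecules to the products? The transition state is early in both paths.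

And how do the two isomeric products compare in energy? The reaction energy in electronic energy between the separate, relaxed molecules of the two sides at ωB97M-V/def2-TZVP//B3LYP-D3(BJ)/def2-SVP in the gas phase on the substituted carbon at terminal nitrogen path, -71.2 kcal/mol, and that on the substituted carbon at substituted nitrogen path, -72.2 kcal/mol, are about the same.

One more comparison of the two barriers remains, this one from the method used for the geometries: the barrier in electronic energy above the separated molecules at B3LYP-D3(BJ)/def2-SVP in the gas phase on the substituted carbon at terminal nitrogen path, 12.2 kcal/mol, is higher than that on the substituted carbon at substituted nitrogen path, 10.4 kcal/mol.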